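Question: how does the five-membered ring of `C[n:5]1[nH][cH:6][cH:4][c:3]1=[O:2]` contract to the three-membered ring of `C[N:5]1N[CH:6]1[CH:4]=[C:3]=[O:2]`, and at what cost in energy?

Start with the drawn structures. N5 carries a methyl group and sits between the other ring nitrogen, which bears a hydrogen, and the carbonyl carbon C3. O2 is the oxygen on C3. C4 and C6 each carry one hydrogen, and C6 is bonded to the second nitrogen. In the product N5, that second nitrogen and C6 make up a ring of three atoms, and C6 bears a chain running through C4 and C3 to O2. The bond N5-C6 forms. The bond N5-C3 breaks. C6-C4 drops to a single bond, and C3-C4 rises to a double bond.

What would one expect from the structures alone? The forecaster reasoned that the reactant profits from conjugation running around the ring and from donation of N5 into the carbonyl group. It reasoned that the product has to pay for a small ring with two nitrogens and for a reactive cumulated chain, so the barrier should be very large. The forecaster concluded that a product lying high above the reactant should give a late transition state. The forecaster thought that the cleavage at the carbonyl carbon would have to begin before N5 could swing across to C6, since C6 should be a poor partner until the ring electrons rearrange. It pictured an opened region passed on the way to closing the small ring, so that the path would run in two stages.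

Now to the calculation, and two conventions beforehand. For the energies, what follows is electronic energy at B3LYP-D3(BJ)/def2-SVP in the gas phase wherever nothing else is named, with each barrier counted from the minimum at the reactant end of the path. For the bonding, the bond orders are of Wiberg's kind, in the IAO basis and the charges are IAO charges.

Where does the top of the path lie, and where do the two bonds at N5 stand there? At the saddle point, 21% into the stretch of the path in which the bonds change, the electronic energy at B3LYP-D3(BJ)/def2-SVP in the gas phase stands at 94.5 kcal/mol above the minimum at the reactant end of the path; N5-C6 is 1.70 Å long (bond order 0.56), N5-C3 is 1.62 Å long (0.71). As to the position of that point, the blind forecast that the transition state would be late does not hold: judged by how far the bond changes have come, the transition state is central.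

The next thing to look at is the distance between N5 and the carbonyl carbon on the product side of the top, beside the bond that closes the small ring. There, 75% into the stretch of the path in which the bonds change, the electronic energy at B3LYP-D3(BJ)/def2-SVP in the gas phase stands at 75.6 kcal/mol above the minimum at the reactant end of the path; N5-C6 is 1.43 Å long (bond order 0.95), N5-C3 is 2.02 Å long (0.26).

Does the molecule pass through an opened region between these points? The blind forecast that the path would run in two stages does not hold: along the path the bonds change in one stage. Concerning the sequence of the two bonds at N5, the forecast that N5-C3 would change before N5-C6 along the path has the numbers leaning against it: they put N5-C6 ahead, though not by enough on every measure for a firm call.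

How high is the climb? The path itself has a barrier of 94.5 kcal/mol in electronic energy above the minimum at the reactant end of the path at B3LYP-D3(BJ)/def2-SVP in the gas phase. A single-point energy on the same geometries yields a barrier of 90.6 kcal/mol in electronic energy above the minimum at the reactant end of the path at ωB97M-V/def2-TZVP//B3LYP-D3(BJ)/def2-SVP in the gas phase. On the height, then: the blind forecast of 68.0 kcal/mol for the barrier in electronic energy above the minimum at the reactant end of the path at B3LYP-D3(BJ)/def2-SVP in the gas phase lies 26.5 kcal/mol under the calculated value.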